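Where can a hydrogen on the methyl end of `C=C/C(=C\C=C/C)C(=O)OCC` go when it shifts along the chain?

Let us start with the drawing, this time with the atoms labelled: `CCOC(=O)/[C:5]([CH:7]=[CH2:8])=[CH:11]/[CH:9]=[CH:1]\[CH3:3]`. Read it from the methyl end. C3 is the methyl carbon, and H3 is the hydrogen we follow. C3 is bonded to C1, and C1 is doubly bonded to C9. C9 is singly bonded to C11, and C11 is doubly bonded to C5. C5 carries two groups: the ester group and a vinyl group, whose carbons are C7 and C8, with C8 as the methylene end. So the ester group sits right on one possible landing site, C5, and the other landing site is C8, at the tip of the vinyl group.

Both paths break the same bond, H3-C3. They part at the bond that forms. The one-five hydrogen shift to Z-alkene is drawn as `C=C/[C:5](C(=O)OCC)=[CH:11]\[CH:9]=[CH:1]/[CH3:3]>>C=C[C@@H:5](C(=O)OCC)/[CH:11]=[CH:9]\[CH:1]=[CH2:3]`: H3-C5 forms, and the product is `[CH2:3]=[CH:1]/[CH:9]=[CH:11]\[C@@H:5](C=C)C(=O)OCC`. On this path C5 takes the hydrogen and stays bonded to the ester group and the vinyl group. C3-C1 and C9-C11 rise to double bonds, while C1-C9 and C11-C5 drop to single bonds.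

The one-seven hydrogen shift to EZ-alkenes is drawn as `CCOC(=O)/[C:5]([CH:7]=[CH2:8])=[CH:11]/[CH:9]=[CH:1]\[CH3:3]>>CCOC(=O)[C:5](=[CH:7]/[CH3:8])/[CH:11]=[CH:9]\[CH:1]=[CH2:3]`: H3-C8 forms, and the product is `[CH2:3]=[CH:1]/[CH:9]=[CH:11]\[C:5](=[CH:7]/[CH3:8])C(=O)OCC`. Here C3-C1, C9-C11 and C5-C7 rise to double bonds, while C1-C9, C11-C5 and C7-C8 drop to single bonds. C8 ends up in a methyl group, and C5 keeps a double bond, now to C7.

Before any energy comes in, here is how a forecaster reasoned from the structures. The forecaster pictured the shift to C5 as a tight cyclic arrangement with bent angles at the hydrogen. It reasoned that C5 would pass out of conjugation with the ester group on the way. The forecaster thought that this lost stabilization would go unpaid in the transition state. The forecaster pictured a longer helical loop for the shift to C8 with nearly linear angles at the hydrogen. It judged that C8 would be an open target as a terminal methylene. It reasoned that the product of this path would keep the ester group conjugated and that the transition state would inherit that stabilization. The forecaster expected that the one-seven hydrogen shift to EZ-alkenes would have the lower barrier. The forecaster also guessed a figure for the gap between the two.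

Energies are given in electronic energy at ωB97M-V/def2-TZVP//B3LYP-D3(BJ)/def2-SVP in the gas phase and a barrier is counted from the reactant at its lowest located minimum, unless something else is named. On the order of the two paths, the blind forecast that the one-seven hydrogen shift to EZ-alkenes path would have the lower barrier holds: the barrier in electronic energy above the reactant at its lowest located minimum at ωB97M-V/def2-TZVP//B3LYP-D3(BJ)/def2-SVP in the gas phase on the one-seven hydrogen shift to EZ-alkenes path, 25.8 kcal/mol, is lower than that on the one-five hydrogen shift to Z-alkene path, 40.1 kcal/mol. The blind forecast of 8.0 kcal/mol for the gap by which the one-seven hydrogen shift to EZ-alkenes path would lie below the other, both barriers taken in electronic energy above the reactant at its lowest located minimum at ωB97M-V/def2-TZVP//B3LYP-D3(BJ)/def2-SVP in the gas phase, came out 6.3 kcal/mol too small.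

In the calculation, the barrier in electronic energy above the reactant at its lowest located minimum at ωB97M-V/def2-TZVP//B3LYP-D3(BJ)/def2-SVP in the gas phase of the one-seven hydrogen shift to EZ-alkenes path lies 14.3 kcal/mol below that of the one-five hydrogen shift to Z-alkene path. The one-seven hydrogen shift to EZ-alkenes path is favoured over the one-five hydrogen shift to Z-alkene path, of the paths computed. A second pair of barriers comes with the same structures: the barrier in electronic energy above the reactant at its lowest located minimum at B3LYP-D3(BJ)/def2-SVP in the gas phase on the one-seven hydrogen shift to EZ-alkenes path, 20.7 kcal/mol, is lower than that on the one-five hydrogen shift to Z-alkene path, 39.7 kcal/mol. And what about the two products, each set against the reactant? The reaction energy in electronic energy between the reactant and the product, each at its lowest located minimum at ωB97M-V/def2-TZVP//B3LYP-D3(BJ)/def2-SVP in the gas phase on the one-five hydrogen shift to Z-alkene path, 5.4 kcal/mol, is higher than that on the one-seven hydrogen shift to EZ-alkenes path, -2.1 kcal/mol.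

Now let us walk to the two transition states, where H3 stands between its old carbon and its new one. The bond orders are of Wiberg's kind, in the IAO basis, at B3LYP-D3(BJ)/def2-SVP. Look at the moving hydrogen in each saddle point. H3-C5 at the transition state of the one-five hydrogen shift to Z-alkene path, 1.46 Å, and H3-C3, 1.44 Å, are about the same. H3-C8 at the transition state of the one-seven hydrogen shift to EZ-alkenes path, 1.37 Å, and H3-C3, 1.37 Å, are about the same. At the transition state of the one-seven hydrogen shift to EZ-alkenes path, H3-C3 and H3-C8 are about equally far along. Along each path as a whole, the transition state is central in both paths. The two paths are about the same in the mean share of their change in bond order that the two forming and breaking bonds have made and the synchronicity, all at the transition state.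

Now put the breaking bond of the two saddle points side by side: H3-C3 at the transition state of the one-seven hydrogen shift to EZ-alkenes path, 1.37 Å, is shorter than that bond at the transition state of the one-five hydrogen shift to Z-alkene path, 1.44 Å. Does the H3-C3 distance at the transition state go along with the barrier here?

In this pair the lower barrier in electronic energy above the reactant at its lowest located minimum at ωB97M-V/def2-TZVP//B3LYP-D3(BJ)/def2-SVP in the gas phase goes with the shorter H3-C3 distance at the transition state.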